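What is the barrier of this step, does it go with its class, and what is to be allowed for on a next step of that class? In the reaction `C=[CH:6]C.N=[C:3]=[N:9]C=O>>[H]/N=[C:3](/[NH:9]C=O)[C:6](=C)C`, the alkene carbon C6 of propene bears a methyl group, a methylene end and H6, while C3 of the carbodiimide stands between two double bonds, one to a nitrogen with one hydrogen and one to N9, and N9 bears a formyl group. The class of this step gathers steps that start from two molecules, drawn from a public data set and recomputed alike, in each of which, as here, a carbon-carbon bond forms, a hydrogen-nitrogen bond forms, a carbon-hydrogen bond breaks and a carbon-nitrogen double bond becomes a single bond. Of a structure only the changing bonds, and which of them have an atom in common, decide on membership; 10 non-hydrogen atoms is the largest member's size. The two molecules react across the N9-C3 double bond of the carbodiimide. C3-C6 forms between the alkene carbon and the central carbon of the carbodiimide. H6 passes from C6 to N9: C6-H6 breaks, N9-H6 forms, and N9-C3 drops to a single bond. At the saddle point C3, C6, H6 and N9 form a ring of four atoms. The product is an amidine: C3 now bears the alkenyl group through C6, and N9 bears the former H6 beside its formyl group. Electronic energies in the gas phase, barriers from the separated molecules; both levels on geometries from B3LYP-D3(BJ)/def2-SVP. At B3LYP/def2-SVP this step's barrier is 58.8 kcal/mol, at B3LYP-D3(BJ)/def2-SVP 53.6 kcal/mol: a move by -5.2 kcal/mol. That move has a median of -4.4 kcal/mol in its class (76 steps computed alike) and runs from -6.0 kcal/mol to -3.3 kcal/mol in eight of ten: this step lies inside that span. What carries over to a next step computed alike is the barrier at B3LYP/def2-SVP plus the class's median, with an allowance of 1.6 kcal/mol, as an estimate of the barrier at B3LYP-D3(BJ)/def2-SVP: the sum lay that near in eight of ten or more of the steps counted. Taken as it is, this step's barrier at B3LYP/def2-SVP misses the one at B3LYP-D3(BJ)/def2-SVP by 5.2 kcal/mol; adding the median gives 54.4 kcal/mol and leaves 0.8 kcal/mol: within the allowance. This step belongs to the 76 steps counted.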